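Student: How high is the barrier of this step, and which of its several numbers do I quote?

Tutor: Begin with what sits on the reacting atoms in `[CH:3]#[N+:5][NH-:2].C/[CH:8]=[CH:7]\C1CCC1>>C[C@H:8]1[NH:2][N:5]=[CH:3][C@H:7]1C1CCC1`. On the alkene, C7 carries the cyclobutyl group and C8 carries the methyl group, and each of these carbons also bears one hydrogen. In the other molecule, C3 bears one hydrogen and is bound to N5, which has a formal positive charge. N5 is bound to N2, which bears one hydrogen and a formal negative charge. The bonds C3-C7 and N2-C8 form, C3-N5 drops from a triple to a double bond, and C7-C8 drops to a single bond. A five-membered ring closes.

As drawn, from left to right, this step is a 1,3-dipolar cycloaddition of a nitrile imine to an alkene.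

The forecaster reasoned that a dipole with no conjugating substituents should distort cheaply, and that the alkyl groups on C7 and C8 would slow the addition slightly. It reasoned that two pi bonds would give way to two sigma bonds, and that the charge separation of the dipole would be quenched. The forecaster concluded that the step would be exothermic in electronic energy.

Now for the numbers, and one convention comes ahead of them: unless the sentence names something else, read every energy as electronic energy at ωB97M-V/def2-TZVP on geometries from B3LYP-D3(BJ)/def2-SVP in the gas phase and every barrier as measured from the separated molecules. On that footing, the calculation finds a barrier of 8.7 kcal/mol at ωB97M-V/def2-TZVP//B3LYP-D3(BJ)/def2-SVP in the gas phase, in electronic energy, above the separated molecules. The blind forecast of 9.0 kcal/mol for the barrier in electronic energy above the separated molecules at ωB97M-V/def2-TZVP//B3LYP-D3(BJ)/def2-SVP in the gas phase came out 0.3 kcal/mol too high, which counts as a hit.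

That is the bare electronic figure, so we can now go through the other kinds of energy, rung by rung. The next rung is a barrier of 9.9 kcal/mol at ωB97M-V/def2-TZVP//B3LYP-D3(BJ)/def2-SVP in the gas phase, in electronic energy with zero-point energy, above the separated molecules. Then comes a barrier of 9.3 kcal/mol at ωB97M-V/def2-TZVP//B3LYP-D3(BJ)/def2-SVP in the gas phase, in enthalpy, above the separated molecules.

The free energy of activation is the difference in free energy between the saddle point and the separated molecules, the quantity that fixes the rate constant in transition state theory.

The harmonic treatment supplies a barrier of 21.6 kcal/mol at ωB97M-V/def2-TZVP//B3LYP-D3(BJ)/def2-SVP in the gas phase, in free energy (harmonic, 1 atm), above the separated molecules. Seen as a shift, at B3LYP-D3(BJ)/def2-SVP in the gas phase, free energy (harmonic, 1 atm) in place of electronic energy raises the barrier, counted from the separated molecules, by 12.9 kcal/mol. Treating the low modes after Grimme yields a barrier of 21.8 kcal/mol at ωB97M-V/def2-TZVP//B3LYP-D3(BJ)/def2-SVP in the gas phase, in free energy (low modes after Grimme, 1 atm), above the separated molecules. The standard state is the remaining rung: the harmonic treatment gives a barrier of 19.8 kcal/mol at ωB97M-V/def2-TZVP//B3LYP-D3(BJ)/def2-SVP in the gas phase, in free energy (harmonic, 1 M), above the separated molecules, and the Grimme treatment gives a barrier of 19.9 kcal/mol at ωB97M-V/def2-TZVP//B3LYP-D3(BJ)/def2-SVP in the gas phase, in free energy (low modes after Grimme, 1 M), above the separated molecules.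

So each figure answers your question once its kind of energy is named alongside it. Where does the step lead?

The path ends with a -63.8 kcal/mol reaction energy at ωB97M-V/def2-TZVP//B3LYP-D3(BJ)/def2-SVP in the gas phase, in electronic energy, between the minima at the two ends of the path. The geometry method has a -56.3 kcal/mol reaction energy at B3LYP-D3(BJ)/def2-SVP in the gas phase, in electronic energy, between the minima at the two ends of the path. The separate molecules show a -68.3 kcal/mol reaction energy at ωB97M-V/def2-TZVP//B3LYP-D3(BJ)/def2-SVP in the gas phase, in electronic energy, between the separate, relaxed molecules of the two sides. The blind forecast of -58.0 kcal/mol for the reaction energy in electronic energy between the separate, relaxed molecules of the two sides at ωB97M-V/def2-TZVP//B3LYP-D3(BJ)/def2-SVP in the gas phase came out 10.3 kcal/mol too high.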